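`CCOC(=O)[C:4]1=[CH:2][CH:5]=[CH:6][C@@:1]1(C)[C:9](=O)OC`

Bond to make: C9-C4. Bond to break: C9-C1. The reaction as drawn is `CCOC(=O)[C:4]1=[CH:2][CH:5]=[CH:6][C@@:1]1(C)[C:9](=O)OC>>CCOC(=O)[C@:4]1([C:9](=O)OC)[CH:2]=[CH:5][CH:6]=[C:1]1C`. As drawn, from left to right, this step is a [1,5]-sigmatropic shift of an acyl group around a cyclopentadiene ring.

The reactant is a five-membered carbon ring with the atoms C1, C4, C2, C5 and C6 in that sequence, closing back on C1. C4-C2 and C5-C6 are the two ring double bonds, with a single bond between C2 and C5. C1 is the one saturated ring atom. It carries four different neighbours: a methyl group, the carbonyl carbon C9 of a methyl ester group, and the ring atoms C4 and C6. Its configuration is drawn as defined. C4 is a doubly bonded ring carbon and bears an ethyl ester group. C2, C5 and C6 each carry one hydrogen and nothing else outside the ring.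

The shifting unit is the whole methyl ester group, attached through C9. C1 and C4 are direct neighbours in the ring, so C9 lands on the atom next door, and the ring keeps its five atoms. C9-C1 breaks and C9-C4 forms. In the same step C4-C2 drops to a single bond, C5-C6 drops to a single bond, C2-C5 rises to a double bond and C1-C6 rises to a double bond. The ethyl ester group stays on C4 and the methyl group stays on C1.

What is new in the product: C4 is the saturated ring atom, with a defined configuration, and bears both ester groups, while C1 is a doubly bonded ring carbon that keeps its methyl group.

Barriers from the reactant at its lowest located minimum, in electronic energy, in the gas phase, on geometries optimised at B3LYP-D3(BJ)/def2-SVP. Between B3LYP-D3(BJ)/def2-SVP and ωB97M-V/def2-TZVP this step's barrier moves by +2.1 kcal/mol: from 33.6 kcal/mol to 35.7 kcal/mol. Of its class 136 steps are computed alike: for them that move has a median of +2.2 kcal/mol, and eight of ten lie between 0.0 kcal/mol and +3.3 kcal/mol: this step lies inside that span. In eight of ten or more of these steps the class's median, added to the barrier at B3LYP-D3(BJ)/def2-SVP, gave the barrier at ωB97M-V/def2-TZVP to within 2.2 kcal/mol: on a next step of the class computed alike allow for that much. For this step the sum is 35.8 kcal/mol and the barrier at ωB97M-V/def2-TZVP 35.7 kcal/mol: 0.1 kcal/mol apart, within the allowance; with nothing added the two barriers lie 2.1 kcal/mol apart; this step is one of the 136 steps counted.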